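`FC(F)(F)[C:4]([CH:5]=[CH2:9])=[CH2:3].O=C1C=C(Br)C(=O)[CH:6]=[CH:1]1`

Student: When people quote "the barrier" of this step, which number do they mean?

Tutor: Start with the bonds. C9-C1 and C3-C6 are the two new bonds. C5-C4 rises to a double bond, while C9-C5, C4-C3 and C1-C6 each drop to a single bond. No bond breaks outright. C3 and C9 are the two methylene ends of `[CH2:9]=[CH:5][C:4](=[CH2:3])C(F)(F)F`, whose C4 bears the trifluoromethyl group. C1 and C6 are the doubly bonded pair of ring carbons in `O=C1C=CC(=O)C(Br)=C1` that has no bromine on it. The step drawn here, read from left to right, is a Diels-Alder reaction. The transition state is endo, and its reacting atoms form a ring of six atoms.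

So one saddle point stands between these molecules, and your question is what number belongs to it. How high does it stand above the two starting molecules? How far does that figure move with the kind of energy, with the level of theory, with the medium?

We need a convention before any figure: unless something else is named, an energy here is an electronic energy at ωB97M-V/def2-TZVP on geometries from B3LYP-D3(BJ)/def2-SVP in the gas phase, and a barrier is counted from the separated molecules. On that footing, the saddle point stands at a barrier of 12.2 kcal/mol in electronic energy above the separated molecules at ωB97M-V/def2-TZVP//B3LYP-D3(BJ)/def2-SVP in the gas phase.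

Now walk from one kind of energy to the next, with the same saddle point each time. Bringing in the zero-point vibrations, the calculation has a barrier of 13.6 kcal/mol in electronic energy with zero-point energy above the separated molecules at ωB97M-V/def2-TZVP//B3LYP-D3(BJ)/def2-SVP in the gas phase. Enthalpy is the next kind, and there the step shows a barrier of 13.0 kcal/mol in enthalpy above the separated molecules at ωB97M-V/def2-TZVP//B3LYP-D3(BJ)/def2-SVP in the gas phase. Free energy comes after that, with a barrier of 27.6 kcal/mol in free energy (harmonic, 1 atm) above the separated molecules at ωB97M-V/def2-TZVP//B3LYP-D3(BJ)/def2-SVP in the gas phase.

The treatment of low modes after Grimme gives each vibration an entropy between that of a harmonic oscillator and that of a free rotor, and the softer the vibration, the closer to the rotor, while zero-point energy and enthalpy stay harmonic. With that treatment the saddle point stands at a barrier of 28.6 kcal/mol in free energy (low modes after Grimme, 1 atm) above the separated molecules at ωB97M-V/def2-TZVP//B3LYP-D3(BJ)/def2-SVP in the gas phase.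

The standard state is the remaining choice. With every vibration harmonic, the computed figure is a barrier of 25.7 kcal/mol in free energy (harmonic, 1 M) above the separated molecules at ωB97M-V/def2-TZVP//B3LYP-D3(BJ)/def2-SVP in the gas phase. With the low modes treated as just described, it is a barrier of 26.7 kcal/mol in free energy (low modes after Grimme, 1 M) above the separated molecules at ωB97M-V/def2-TZVP//B3LYP-D3(BJ)/def2-SVP in the gas phase.

Now hold the geometries still and change only the method that evaluates them. With the saddle point and the minima on both sides kept as optimised at B3LYP-D3(BJ)/def2-SVP, the barrier in electronic energy above the separated molecules in the gas phase comes to 4.9 kcal/mol at B3LYP-D3(BJ)/def2-SVP, 18.2 kcal/mol at B3LYP/6-31G(d), 12.1 kcal/mol at M06-2X/def2-TZVP, 6.8 kcal/mol at PBE0-D3(BJ)/def2-TZVP and 12.2 kcal/mol at ωB97M-V/def2-TZVP. Each figure can also be set against the level that produced the geometry. Counted that way, going from B3LYP-D3(BJ)/def2-SVP to B3LYP/6-31G(d)//B3LYP-D3(BJ)/def2-SVP, in electronic energy in the gas phase, raises the barrier, counted from the separated molecules, by 13.2 kcal/mol. For the next level in that row, going from B3LYP-D3(BJ)/def2-SVP to M06-2X/def2-TZVP//B3LYP-D3(BJ)/def2-SVP, in electronic energy in the gas phase, raises the barrier, counted from the separated molecules, by 7.1 kcal/mol. And for the one after it, going from B3LYP-D3(BJ)/def2-SVP to PBE0-D3(BJ)/def2-TZVP//B3LYP-D3(BJ)/def2-SVP, in electronic energy in the gas phase, raises the barrier, counted from the separated molecules, by 1.9 kcal/mol.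

Last comes the medium. Going from the gas phase to a conductor-like polarizable continuum model of acetonitrile at B3LYP-D3(BJ)/def2-SVP, in electronic energy, lowers the barrier, counted from the separated molecules, by 1.8 kcal/mol, and going from the gas phase to the SMD (solvation model based on density) continuum model of acetonitrile at B3LYP-D3(BJ)/def2-SVP, in electronic energy, lowers the barrier, counted from the separated molecules, by 1.6 kcal/mol. For the second solvent, going from the gas phase to a conductor-like polarizable continuum model of toluene at B3LYP-D3(BJ)/def2-SVP, in electronic energy, moves the barrier, counted from the separated molecules, by 0.9 kcal/mol, which counts as about the same, and going from the gas phase to the SMD (solvation model based on density) continuum model of toluene at B3LYP-D3(BJ)/def2-SVP, in electronic energy, moves the barrier, counted from the separated molecules, by 0.1 kcal/mol, which counts as about the same.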